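A: Two bonds have to break in `C[N:7]1[C:8](=[O:9])[C:3](=O)[C:6](Cl)=[C:2]1CC#N>>C/[N:7]=[C:2](\CC#N)[C:6](Cl)=[C:3]=O.[C-:8]#[O+:9]`: N7-C8 and C8-C3. None forms as drawn.

B: What does that do to the ring?

A: The five-membered ring of N7, C8, C3, C6 and C2 opens, and C8 leaves with O9 as a separate molecule of carbon monoxide.

B: And the atoms left behind?

A: They make an open chain. N7-C2 rises to a double bond, C3-C6 rises to a double bond, and C6-C2 drops to a single bond, while in the departing carbon monoxide C8-O9 rises to a triple bond. The methyl group stays on N7, the chlorine on C6, the cyanomethyl group on C2 and the remaining oxygen on C3.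

A: As drawn, from left to right, this step is a loss of carbon monoxide from a pyrrole-2,3-dione to an imidoylketene.

B: Where do the structures of the path come from?

A: The saddle point and the minima on both sides were optimised at B3LYP-D3(BJ)/def2-SVP in the gas phase. Every other level here is a single point on those structures.

B: Then three questions are open. How high is the saddle point above the ring compound, what does the whole step cost, and how far do those two numbers differ from level to level?

A: Start at home. The setting, unless another is named: electronic energy, B3LYP-D3(BJ)/def2-SVP, the gas phase, with a barrier measured from the reactant at its lowest located minimum.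

B: So, the climb at the level of the geometry?

A: The calculation finds a 49.2 kcal/mol barrier at B3LYP-D3(BJ)/def2-SVP in the gas phase, in electronic energy, above the reactant at its lowest located minimum. For the whole step it has a 44.7 kcal/mol reaction energy at B3LYP-D3(BJ)/def2-SVP in the gas phase, in electronic energy, between the separate, relaxed molecules of the two sides.

B: Keep the functional and change the basis set. What does B3LYP-D3(BJ)/6-31G(d) give on those structures?

A: The saddle point there carries a 47.4 kcal/mol barrier at B3LYP-D3(BJ)/6-31G(d)//B3LYP-D3(BJ)/def2-SVP in the gas phase, in electronic energy, above the reactant at its lowest located minimum. The step comes with a 43.5 kcal/mol reaction energy at B3LYP-D3(BJ)/6-31G(d)//B3LYP-D3(BJ)/def2-SVP in the gas phase, in electronic energy, between the separate, relaxed molecules of the two sides.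

B: And the shift in the climb?

A: Going from B3LYP-D3(BJ)/def2-SVP to B3LYP-D3(BJ)/6-31G(d)//B3LYP-D3(BJ)/def2-SVP, in electronic energy in the gas phase, lowers the barrier, counted from the reactant at its lowest located minimum, by 1.8 kcal/mol.

B: Now another functional with another basis set as well. What about M06-2X/6-311+G(d,p)?

A: On the same geometries the calculation yields a 47.1 kcal/mol barrier at M06-2X/6-311+G(d,p)//B3LYP-D3(BJ)/def2-SVP in the gas phase, in electronic energy, above the reactant at its lowest located minimum. For the two sides of the step it yields a 35.9 kcal/mol reaction energy at M06-2X/6-311+G(d,p)//B3LYP-D3(BJ)/def2-SVP in the gas phase, in electronic energy, between the separate, relaxed molecules of the two sides.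

B: And the shift this time?

A: Going from B3LYP-D3(BJ)/def2-SVP to M06-2X/6-311+G(d,p)//B3LYP-D3(BJ)/def2-SVP, in electronic energy in the gas phase, lowers the barrier, counted from the reactant at its lowest located minimum, by 2.1 kcal/mol.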